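`CC(C)(C)[C:8](/[CH:7]=[N:1]/C)=[C:2](C)[CH3:9]`

One bond has to be made, H9-N1, and one has to be broken, H9-C9, and you read both off this reaction: `CC(C)(C)[C:8](/[CH:7]=[N:1]/C)=[C:2](C)[CH3:9]>>CC(C)(C)/[C:8](=[CH:7]/[NH:1]C)[C:2](C)=[CH2:9]`. As drawn, from left to right, this step is a [1,5] sigmatropic shift of hydrogen from a methyl group, cis to the imine carbon and facing the lone pair of nitrogen, to the nitrogen of a 1-azadiene, giving a dienamine. What do you have in the reactant? Start at N1: it carries a methyl group and stands in a double bond to C7. C7 bears one hydrogen and is joined by a single bond to C8. C8 carries a tert-butyl group and stands in a double bond to C2. And C2? It bears two methyl groups, and one of them is C9, the carbon that holds H9 among its three hydrogens. How long is the chain from C9 to N1? Five atoms: C9, C2, C8, C7, N1. What happens to the bonds along that chain? C9-C2 rises to a double bond, C8-C7 rises to a double bond, C2-C8 drops to a single bond and C7-N1 drops to a single bond. In the product N1 is an amine nitrogen bearing the former H9, its methyl group and C7, and C9 is a methylene end with two hydrogens left. The two barriers are taken from the reactant at its lowest located minimum; one level serves throughout, B3LYP-D3(BJ)/def2-SVP, for geometries and harmonic frequencies too; free energies are for an ideal gas at 1 atm, 298.15 K; in this class one molecule passes through the saddle point. Three terms lead from the electronic barrier to the free energy of activation: zero-point energy, thermal enthalpy, and minus the temperature times the entropy, each as a change. A barrier of 19.7 kcal/mol in free energy stands beside this step's electronic barrier of 22.0 kcal/mol: the correction is -2.3 kcal/mol. Over 193 counted steps of the class: a median correction of -1.8 kcal/mol, -2.2 kcal/mol to -1.2 kcal/mol for four in five; this step's correction lies under that range. Taking 1.8 kcal/mol off the electronic barrier of each of these steps gave the one in free energy to within 0.6 kcal/mol in at least four cases in five: the margin to keep. Here: 22.0 kcal/mol less 1.8 kcal/mol leaves 20.2 kcal/mol, against 19.7 kcal/mol computed: 0.5 kcal/mol apart, inside the margin; the margin is the longer of that range's two sides from the median, so a step beyond the end nearer the median can still lie inside it.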